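How high is the barrier of this step, when people seem to quote several different numbers for one and the same saddle point?

Good question, and the answer starts with the drawing, with no energy in sight yet: `CC(=O)c1ccc(C[S:8]C)cc1.[CH3:3][Br:5]>>CC(=O)c1ccc(C[S@+:8](C)[CH3:3])cc1.[Br-:5]`. Look at the groups on the reacting atoms. S8 carries a methyl group and a methylene group, and that methylene links it to a benzene ring with an acetyl group in the para position. C3 is a methyl carbon with three hydrogens, and its fourth neighbour is Br5.

As drawn, from left to right, this step is a bimolecular alkylation of a sulfide by an alkyl halide to a sulfonium salt.

Comparing the two sides of the arrow, the S8-C3 bond forms and the C3-Br5 bond breaks. Two neutral molecules stand on the left; a sulfonium cation with its positive charge on S8 and a bromide anion stand on the right.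

What would one expect from these structures alone? Here is what a forecaster reasoned. The forecaster reasoned that S8 would attack C3 with a lone pair. It reasoned that the para acetyl group should drain electron density from sulfur through the methylene. The barrier should then be a little higher than for the same sulfide without that group. The forecaster expected the reaction to release energy. It argued that the new carbon-sulfur bond and the solvation of the two ions should outweigh the loss of the carbon-bromine bond, and that the cost of separating charge should keep the gain in check.

Now to the numbers. For all that follows, the level is ωB97M-V/def2-TZVP//B3LYP-D3(BJ)/ma-def2-SVP (with p functions on hydrogen) in a conductor-like polarizable continuum model of acetonitrile and the energies are given in electronic energy, unless something else is named; a barrier is counted from the separated molecules; the geometries were optimised in that medium too. The climb to the saddle point is, in the calculation, a barrier in electronic energy above the separated molecules at ωB97M-V/def2-TZVP//B3LYP-D3(BJ)/ma-def2-SVP (with p functions on hydrogen) in a conductor-like polarizable continuum model of acetonitrile that comes to 17.0 kcal/mol.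

The blind forecast of 24.0 kcal/mol for the barrier in electronic energy above the separated molecules at ωB97M-V/def2-TZVP//B3LYP-D3(BJ)/ma-def2-SVP (with p functions on hydrogen) in a conductor-like polarizable continuum model of acetonitrile came out 7.0 kcal/mol too high.

That figure belongs to the bare electronic energy, and each further kind of energy attaches its own number to the same saddle point. Zero-point energy comes next, with a barrier in electronic energy with zero-point energy above the separated molecules at ωB97M-V/def2-TZVP//B3LYP-D3(BJ)/ma-def2-SVP (with p functions on hydrogen) in a conductor-like polarizable continuum model of acetonitrile that comes to 17.4 kcal/mol. Enthalpy brings a barrier in enthalpy above the separated molecules at ωB97M-V/def2-TZVP//B3LYP-D3(BJ)/ma-def2-SVP (with p functions on hydrogen) in a conductor-like polarizable continuum model of acetonitrile that comes to 17.6 kcal/mol. For free energy the harmonic treatment comes up now, with a barrier in free energy (harmonic, 1 atm) above the separated molecules at ωB97M-V/def2-TZVP//B3LYP-D3(BJ)/ma-def2-SVP (with p functions on hydrogen) in a conductor-like polarizable continuum model of acetonitrile that comes to 27.2 kcal/mol. The low modes after Grimme give a barrier in free energy (low modes after Grimme, 1 atm) above the separated molecules at ωB97M-V/def2-TZVP//B3LYP-D3(BJ)/ma-def2-SVP (with p functions on hydrogen) in a conductor-like polarizable continuum model of acetonitrile that comes to 28.5 kcal/mol.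

One more choice remains, and it needs a word of explanation. A standard state is the reference concentration or pressure at which each dissolved species is taken to stand when its free energy is counted. At the molar standard state the harmonic treatment brings a barrier in free energy (harmonic, 1 M) above the separated molecules at ωB97M-V/def2-TZVP//B3LYP-D3(BJ)/ma-def2-SVP (with p functions on hydrogen) in a conductor-like polarizable continuum model of acetonitrile that comes to 25.3 kcal/mol. That standard state with the low modes after Grimme brings a barrier in free energy (low modes after Grimme, 1 M) above the separated molecules at ωB97M-V/def2-TZVP//B3LYP-D3(BJ)/ma-def2-SVP (with p functions on hydrogen) in a conductor-like polarizable continuum model of acetonitrile that comes to 26.6 kcal/mol.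

So far every count began at the separated molecules. Two partners can also meet before they react, and that encounter offers a second zero for the same saddle point. From there the calculation reports a barrier in electronic energy above the complex of the two partners at ωB97M-V/def2-TZVP//B3LYP-D3(BJ)/ma-def2-SVP (with p functions on hydrogen) in a conductor-like polarizable continuum model of acetonitrile that comes to 18.6 kcal/mol. Enthalpy on this zero carries a barrier in enthalpy above the complex of the two partners at ωB97M-V/def2-TZVP//B3LYP-D3(BJ)/ma-def2-SVP (with p functions on hydrogen) in a conductor-like polarizable continuum model of acetonitrile that comes to 17.8 kcal/mol. With the low modes after Grimme at the molar standard state, this zero carries a barrier in free energy (low modes after Grimme, 1 M) above the complex of the two partners at ωB97M-V/def2-TZVP//B3LYP-D3(BJ)/ma-def2-SVP (with p functions on hydrogen) in a conductor-like polarizable continuum model of acetonitrile that comes to 19.6 kcal/mol.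

Last, where does the step lead? The step has a reaction energy in electronic energy between the separate, relaxed molecules of the two sides at ωB97M-V/def2-TZVP//B3LYP-D3(BJ)/ma-def2-SVP (with p functions on hydrogen) in a conductor-like polarizable continuum model of acetonitrile that comes to -7.1 kcal/mol.

The blind forecast of -6.0 kcal/mol for the reaction energy in electronic energy between the separate, relaxed molecules of the two sides at ωB97M-V/def2-TZVP//B3LYP-D3(BJ)/ma-def2-SVP (with p functions on hydrogen) in a conductor-like polarizable continuum model of acetonitrile came out 1.1 kcal/mol too high, which counts as a hit.

The path has a reaction energy in electronic energy between the minima at the two ends of the path at ωB97M-V/def2-TZVP//B3LYP-D3(BJ)/ma-def2-SVP (with p functions on hydrogen) in a conductor-like polarizable continuum model of acetonitrile that comes to -8.4 kcal/mol. The same path also has a reaction energy in electronic energy between the minima at the two ends of the path at B3LYP-D3(BJ)/ma-def2-SVP (with p functions on hydrogen) in a conductor-like polarizable continuum model of acetonitrile that comes to -8.8 kcal/mol.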